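What has to be known first is what sits where. The step as drawn is `CC[C:4]([CH:1]=[CH2:5])=[CH2:2].CCOC(=O)[C:9]#[CH:6]>>CCOC(=O)[C:9]1=[CH:6][CH2:2][C:4](CC)=[CH:1][CH2:5]1`. C4 bears the ethyl group and is bonded to C1 and C2. C1 is joined to the methylene end C5, and C2 is itself a methylene end. C9 bears the ester group, and its neighbour C6 bears one hydrogen. On the right, C5-C9 is a new bond and C2-C6 is a new bond. The product holds a ring of six atoms. C1-C4 rises to a double bond. C5-C1 drops to a single bond, and so does C4-C2. C9-C6 is drawn triple on the left and double on the right.

The step drawn here, read from left to right, is a Diels-Alder reaction with an alkyne as the dienophile.

Turning an acyl group about its bond to the alkyne carbon can give more than one saddle point, and only one of them is given here, so its barrier is not shown to be the lowest; in a check of twelve reactions of ester and ketone alkynes (b3lyp-d3bj with def2-svp, three starts each, one group turned) two or three were found, the next about as high as the lowest on ten.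

What should the structures alone lead one to guess? The forecaster reasoned that the ester group would lower the empty orbital of the alkyne. It thought that alkynes should be somewhat less reactive than the corresponding alkenes, and that the ester would compensate. The forecaster expected a barrier typical of moderately activated thermal cycloadditions. And what of the energy released? The forecaster argued that one alkyne pi bond and one diene pi bond would be traded for two new sigma bonds. It expected the ester to stay conjugated with the new ring double bond. It also reasoned that the relaxed ring should release a bit more than alkene cases would.

Before any value is trusted, what does the word barrier mean? One saddle point can carry several such numbers. Here the level is ωB97M-V/def2-TZVP//B3LYP-D3(BJ)/def2-SVP in the gas phase, energies are told in electronic energy and a barrier is measured from the separated molecules, save where something else is named.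

How high is the climb on that count? The calculation arrives at a barrier of 18.1 kcal/mol in electronic energy above the separated molecules at ωB97M-V/def2-TZVP//B3LYP-D3(BJ)/def2-SVP in the gas phase. The blind forecast of 20.0 kcal/mol for the barrier in electronic energy above the separated molecules at ωB97M-V/def2-TZVP//B3LYP-D3(BJ)/def2-SVP in the gas phase turned out 1.9 kcal/mol too high, which counts as a hit.

How much of that figure belongs to the method? Keep the geometries and change the level: one set of structures, the saddle point and the minima on both sides as optimised at B3LYP-D3(BJ)/def2-SVP, gives a barrier in electronic energy above the separated molecules in the gas phase of 11.5 kcal/mol at B3LYP-D3(BJ)/def2-SVP, 18.9 kcal/mol at B3LYP/6-31G(d), 10.2 kcal/mol at B3LYP-D3(BJ)/6-31G(d), 14.2 kcal/mol at B3LYP-D3(BJ)/def2-TZVP and 18.1 kcal/mol at ωB97M-V/def2-TZVP. Each shift can be taken from the level of the geometries. Take the basis set of the older kind, with the dispersion term absent: in electronic energy in the gas phase, the change from B3LYP-D3(BJ)/def2-SVP to B3LYP/6-31G(d)//B3LYP-D3(BJ)/def2-SVP raises the barrier, counted from the separated molecules, by 7.4 kcal/mol. Put that term back, and in electronic energy in the gas phase, the change from B3LYP-D3(BJ)/def2-SVP to B3LYP-D3(BJ)/6-31G(d)//B3LYP-D3(BJ)/def2-SVP lowers the barrier, counted from the separated molecules, by 1.3 kcal/mol. For the triple-zeta basis, in electronic energy in the gas phase, the change from B3LYP-D3(BJ)/def2-SVP to B3LYP-D3(BJ)/def2-TZVP//B3LYP-D3(BJ)/def2-SVP raises the barrier, counted from the separated molecules, by 2.7 kcal/mol.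

What does a surrounding continuum do to the barrier? Toluene comes first: the barrier, counted from the separated molecules, moves by 0.0 kcal/mol on the way from the gas phase into a conductor-like polarizable continuum model of toluene, at B3LYP-D3(BJ)/def2-SVP, in electronic energy: the two values count as about the same. With its second model, the barrier, counted from the separated molecules, moves by 0.3 kcal/mol on the way from the gas phase into the SMD (solvation model based on density) continuum model of toluene, at B3LYP-D3(BJ)/def2-SVP, in electronic energy: the two values count as about the same. Acetonitrile is next: the barrier, counted from the separated molecules, moves by 0.1 kcal/mol on the way from the gas phase into a conductor-like polarizable continuum model of acetonitrile, at B3LYP-D3(BJ)/def2-SVP, in electronic energy: the two values count as about the same. With its second model, the barrier, counted from the separated molecules, moves by 0.7 kcal/mol on the way from the gas phase into the SMD (solvation model based on density) continuum model of acetonitrile, at B3LYP-D3(BJ)/def2-SVP, in electronic energy: the two values count as about the same.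

Where does the step lead? The path ends with a reaction energy that comes to -69.2 kcal/mol in electronic energy between the minima at the two ends of the path at ωB97M-V/def2-TZVP//B3LYP-D3(BJ)/def2-SVP in the gas phase. It also carries a reaction energy that comes to -70.5 kcal/mol in electronic energy between the minima at the two ends of the path at B3LYP-D3(BJ)/def2-SVP in the gas phase. A third figure is a reaction energy that comes to -71.2 kcal/mol in electronic energy between the separate, relaxed molecules of the two sides at ωB97M-V/def2-TZVP//B3LYP-D3(BJ)/def2-SVP in the gas phase. The blind forecast of -45.0 kcal/mol for the reaction energy in electronic energy between the separate, relaxed molecules of the two sides at ωB97M-V/def2-TZVP//B3LYP-D3(BJ)/def2-SVP in the gas phase turned out 26.2 kcal/mol too high.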